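I start with the bonds to be made and broken in `O=[C:1]1[CH:2]=[CH:7][C@H:8]1C1OCCO1>>O=[C:1]=[CH:2]/[CH:7]=[CH:8]\C1OCCO1`. C1-C8 breaks, and no bond forms. I read the rest off the drawing. The ring on the left has four carbons: C1, C2, C7 and C8. C1 holds the carbonyl oxygen, and C8 carries a five-membered ring with two oxygens. That second ring stands on both sides of the arrow, untouched. With C1-C8 gone, the four-membered ring is open and the chain runs C1, C2, C7, C8. C1-C2 rises to a double bond. C7-C8 rises to a double bond. C2-C7 drops to a single bond. C1 now carries two double bonds, one to oxygen and one to C2. As drawn, from left to right, this step is an electrocyclic ring opening of a cyclobutenone to a vinylketene.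

The structures are settled. I turn to the energy. The saddle point and the minima on both sides were optimised at B3LYP-D3(BJ)/def2-SVP in the gas phase. Every other level here is a single point on those structures. What does a different basis set do to this barrier? What does a different functional do to it? And how high is the barrier at each level?

Read every energy as electronic energy at B3LYP-D3(BJ)/def2-SVP in the gas phase unless the sentence names something else, and every barrier as measured from the reactant at its lowest located minimum.

I take the basis set to begin with and leave the functional alone. Going from B3LYP-D3(BJ)/def2-SVP to B3LYP-D3(BJ)/6-31G(d)//B3LYP-D3(BJ)/def2-SVP, in electronic energy in the gas phase, moves the barrier, counted from the reactant at its lowest located minimum, by 0.1 kcal/mol, which counts as about the same. Next I go back to the basis set of the geometry and change the functional. Going from B3LYP-D3(BJ)/def2-SVP to ωB97X-D/def2-SVP//B3LYP-D3(BJ)/def2-SVP, in electronic energy in the gas phase, raises the barrier, counted from the reactant at its lowest located minimum, by 5.4 kcal/mol.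

Now the barriers themselves, in that same order. Keeping the structures of the saddle point and of the minima on both sides as B3LYP-D3(BJ)/def2-SVP gave them, the barrier in electronic energy above the reactant at its lowest located minimum in the gas phase is 27.9 kcal/mol at B3LYP-D3(BJ)/def2-SVP, 28.0 kcal/mol at B3LYP-D3(BJ)/6-31G(d) and 33.3 kcal/mol at ωB97X-D/def2-SVP.

One question remains. How does the open chain stand against the ring at each level? For the geometry's own level, the calculation has a reaction energy in electronic energy between the reactant and the product, each at its lowest located minimum at B3LYP-D3(BJ)/def2-SVP in the gas phase that comes to -4.9 kcal/mol. With the other basis set I get a reaction energy in electronic energy between the reactant and the product, each at its lowest located minimum at B3LYP-D3(BJ)/6-31G(d)//B3LYP-D3(BJ)/def2-SVP in the gas phase that comes to -3.2 kcal/mol. With the other functional I arrive at a reaction energy in electronic energy between the reactant and the product, each at its lowest located minimum at ωB97X-D/def2-SVP//B3LYP-D3(BJ)/def2-SVP in the gas phase that comes to 0.4 kcal/mol.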